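`CN1[CH2:1][CH:8]=[C:4](c2ccco2)[CH2:3]1`

Three bonds are made or broken in this step, H1-H3, H1-C1 and C3-H3, and we begin by writing it out in full on the board: `CN1[CH2:1][CH:8]=[C:4](c2ccco2)[CH2:3]1>>Cn1[cH:1][cH:8][c:4](-c2ccco2)[cH:3]1.[H][H]`. Reading across the arrow, H1-C1 breaks, C3-H3 breaks and H1-H3 forms, and the two hydrogens leave as one molecule. Let us look at where they start. C1 and C3 both stand on the ring nitrogen, which carries a methyl group, and the ring is five-membered: the nitrogen, C1, C8, C4 and C3. C4 bears the furan ring. In the ring, C8-C4 drops to a single bond, while C1-C8 and C4-C3 each rise to a double bond.

As drawn, from left to right, this step is a loss of dihydrogen from a five-membered ring (a 1,4-elimination across the ring).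

We work from one set of geometries: the saddle point and the minima on both sides are optimised at B3LYP-D3(BJ)/def2-SVP, and every other level we write up is a single point on those geometries. Our questions follow from that. How high does the saddle point lie at the level of its own geometry? What does each of the other levels give for it? And what lies between the two sides of the arrow?

The level is B3LYP-D3(BJ)/def2-SVP in the gas phase and the energies are given in electronic energy, unless something else is named; a barrier is counted from the reactant at its lowest located minimum. For this loss of dihydrogen, the calculation finds a 46.6 kcal/mol barrier in electronic energy above the reactant at its lowest located minimum at B3LYP-D3(BJ)/def2-SVP in the gas phase. Next on the board we write a 48.1 kcal/mol barrier in electronic energy above the reactant at its lowest located minimum at B3LYP/def2-SVP//B3LYP-D3(BJ)/def2-SVP in the gas phase. The third entry is a 50.5 kcal/mol barrier in electronic energy above the reactant at its lowest located minimum at ωB97X-D/def2-TZVP//B3LYP-D3(BJ)/def2-SVP in the gas phase.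

Now we turn to the two sides of the arrow. The first entry here is a reaction energy in electronic energy between the separate, relaxed molecules of the two sides at B3LYP-D3(BJ)/def2-SVP in the gas phase that comes to 5.4 kcal/mol. Beside it we put a reaction energy in electronic energy between the separate, relaxed molecules of the two sides at B3LYP/def2-SVP//B3LYP-D3(BJ)/def2-SVP in the gas phase that comes to 3.6 kcal/mol. The third line of this column holds a reaction energy in electronic energy between the separate, relaxed molecules of the two sides at ωB97X-D/def2-TZVP//B3LYP-D3(BJ)/def2-SVP in the gas phase that comes to 7.3 kcal/mol.

Let us go back to the barrier and write the differences, taking the levels in the same order. At B3LYP-D3(BJ)/def2-SVP, in electronic energy, the D3(BJ) dispersion term lowers the barrier, counted from the reactant at its lowest located minimum, by 1.5 kcal/mol. For the remaining level on our board, in electronic energy in the gas phase, the change from B3LYP-D3(BJ)/def2-SVP to ωB97X-D/def2-TZVP//B3LYP-D3(BJ)/def2-SVP raises the barrier, counted from the reactant at its lowest located minimum, by 3.8 kcal/mol.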